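Take the drawing first and ask which groups sit at the reacting atoms: `C[C:6](=[CH2:4])[C:1](C(F)(F)F)=[N+:8]=[N-:9]>>C[C:6]1=[C:1](C(F)(F)F)[N:8]=[N:9][CH2:4]1`. The step drawn here, read from left to right, is a 1,5-electrocyclisation of a vinyldiazo compound to a 3H-pyrazole. Which groups do you find? C1 carries the trifluoromethyl group and the diazo group, whose nitrogens bear formal charges: a plus on N8 and a minus on N9, the end of the chain. Next to C1 stands C6, which carries a methyl group. C4 is a methylene end, joined to C6 by a double bond. On the left you have `[CH2:4]=[C:6](C)[C:1](=[N+:8]=[N-:9])C(F)(F)F`, one open-chain molecule with no ring anywhere. What do you have on the right? There you see `C[C:6]1=[C:1](C(F)(F)F)[N:8]=[N:9][CH2:4]1`, again one molecule, now a five-membered ring of three carbons and two nitrogens, and no atom in it bears a formal charge. Which bond is new? C4-N9 forms, joining the methylene end to the terminal nitrogen, and this bond closes the ring. Which bond is gone? None: every pair of atoms joined on the left is still joined on the right. What changes among the others? C4-C6 drops to a single bond, and C6-C1 rises to a double bond. The carbon-nitrogen bond of the diazo group, drawn double on the left, is drawn single on the right. The level is B3LYP-D3(BJ)/def2-SVP in the gas phase, for geometries and harmonic frequencies too; the class is one in which one molecule becomes another; a reaction energy here is the product side's energy less the reactant side's, taken between the reactant and the product, each at its lowest located minimum; free energies are for ideal gases at 298.15 K, each species at 1 atm. A correction of +1.4 kcal/mol leads from this step's reaction energy of -8.1 kcal/mol in electronic energy to -6.7 kcal/mol in free energy. The number of molecules stays the same, so translation and nearly all rotation carry over: the entropy term alone comes to +0.9 kcal/mol; the remaining +0.5 kcal/mol of the correction comes from zero-point energy and thermal enthalpy. Class aside, over 14,077 computed steps in which one molecule becomes another, none larger than 26 non-hydrogen atoms, the median correction is 0.0 kcal/mol, four in five from -1.7 kcal/mol to +2.8 kcal/mol; a step of an unknown class can go by its electronic reaction energy alone, give or take 2.8 kcal/mol. Set apart as this class, 97 counted steps show a median correction of +1.8 kcal/mol, with +1.0 kcal/mol to +2.4 kcal/mol for four in five; this step lies inside that range. To estimate the reaction energy in free energy of a further step of this class, add 1.8 kcal/mol to its electronic reaction energy and allow 0.8 kcal/mol, that range's farthest reach from its median; neither margin says how accurate a reaction energy is at this level: each measures the spread of the correction. Worked on this step, the rule by the count of molecules keeps -8.1 kcal/mol; computed: -6.7 kcal/mol; 1.4 kcal/mol apart, inside the count's margin of 2.8 kcal/mol. With the class's median instead, -8.1 kcal/mol plus 1.8 kcal/mol makes -6.3 kcal/mol, 0.4 kcal/mol away from the computed -6.7 kcal/mol, inside the class's margin of 0.8 kcal/mol; of the two the class's rule lands nearer.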